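How do I read `N#C[C:5]1=[C:6](C#N)[C@@H:11]2[CH2:8][CH2:9][C@H:1]1[CH:10]=[C:2]2c1cccnc1>>N#C[c:5]1[c:6](C#N)[cH:11][c:2](-c2cccnc2)[cH:10][cH:1]1.[CH2:8]=[CH2:9]`, which bonds change there, and how far does its barrier depend on the kind of calculation?

Two bonds have to break, C11-C8 and C1-C9, and every other change is one of bond order between atoms already joined. As drawn, from left to right, this step is a retro-Diels-Alder loss of an alkene from a bicyclooctadiene to an arene.

Start with the reactant, `N#C[C:6]1=[C:5](C#N)[C@@H:1]2[CH:10]=[C:2](c3cccnc3)[C@H:11]1[CH2:8][CH2:9]2`. C1 and C11 are its two bridgeheads, each bearing one hydrogen, and three bridges of two carbons link them. One bridge is the saturated pair of methylene carbons, with C9 on C1 and C8 on C11. The second is the double bond between C5 and C6, with C5 on C1 and C6 on C11, and each of these two alkene carbons bears a cyano group. The third is the double bond between C10 and C2, with C10 on C1 and C2 on C11. C10 bears a hydrogen, and C2 bears a pyridine ring, joined through the carbon next but one to its nitrogen.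

Once C11-C8 and C1-C9 are broken, the saturated bridge leaves as ethene, `[CH2:8]=[CH2:9]`, and C9-C8 rises to a double bond. C11-C6, C11-C2, C5-C1 and C1-C10 gain double-bond character, and C6-C5 and C10-C2 give up double-bond character. What is new in the other product, `N#C[c:5]1[cH:1][cH:10][c:2](-c2cccnc2)[cH:11][c:6]1C#N`, is the benzene ring built from C1, C5, C6, C11, C2 and C10, with the two cyano groups on neighbouring C5 and C6 and the pyridine ring on C2.

Electronic energies in the gas phase, barriers from the reactant at its lowest located minimum; both levels on geometries from B3LYP-D3(BJ)/def2-SVP. -2.7 kcal/mol: by so much this step's barrier moves from B3LYP-D3(BJ)/def2-SVP, 30.9 kcal/mol, to B3LYP-D3(BJ)/def2-TZVP, 28.2 kcal/mol. Over 112 steps of the class, computed alike, that change has a median of -2.5 kcal/mol; its middle eight tenths run from -2.8 kcal/mol to -2.1 kcal/mol: this step lies inside that span. Add the class's median to a barrier at B3LYP-D3(BJ)/def2-SVP: in eight of ten or more of these steps the sum lay within 0.4 kcal/mol of the barrier at B3LYP-D3(BJ)/def2-TZVP; on a next step of the class allow for as much. For this step too the sum came within the allowance: 28.4 kcal/mol, 0.2 kcal/mol from its barrier at B3LYP-D3(BJ)/def2-TZVP; with nothing added the two barriers lie 2.7 kcal/mol apart; this step is one of the 112 steps counted. B3LYP-D3(BJ)/def2-TZVP puts this step's barrier too low: on the same geometries ωB97M-V/def2-TZVP gives 36.7 kcal/mol.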